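Which bonds change in `C/[C:8](O)=[C:3](/N)[CH2:6][CH:2]=O>>C[C@:8](O)([CH:2]=O)[C:3](N)=[CH2:6]`, and how far does the barrier of this step depend on the kind of calculation?

C8-C2 is the bond to be made, and C6-C2 is the bond to be broken. Two bonds also change order in the same step: C6-C3 rises to a double bond and C8-C3 drops to a single bond. Steps of two public data sets, computed anew, with the same pattern of forming, breaking and order-changing bonds between the same elements make up its class.

Take the reactant, a neutral open chain of five carbons. C8 carries a methyl group and a hydroxyl group and stands in a double bond to C3. C3 carries an amino group, and as drawn the methyl group on C8 and the amino group on C3 lie on opposite sides of that double bond. C3 is also joined to C6, a methylene carbon, and C6 is joined to C2, the carbon of an aldehyde group, which carries one hydrogen and a doubly bonded oxygen. The double bond and the aldehyde group are separated by C6 alone.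

C2 is the atom that changes partner: it keeps its oxygen and its hydrogen and exchanges C6 for C8. No hydrogen changes place, and the hydroxyl, amino and methyl groups stay on their carbons. The reacting atoms are C2, C6, C3 and C8, and at the saddle point they form a ring of four atoms.

In the product, also a neutral open chain, C8 is a stereocentre with the configuration as drawn, now bearing the aldehyde group in addition to its methyl and hydroxyl groups, and C3 bears the amino group and a terminal methylene.

The geometries come from B3LYP-D3(BJ)/def2-SVP; the barriers, electronic energies in the gas phase, count from the minimum at the reactant end of the path. At M06-2X/def2-TZVP this step's barrier is 44.7 kcal/mol, at ωB97M-V/def2-TZVP 45.1 kcal/mol: a move by +0.4 kcal/mol. The 808 steps of its class computed alike show +0.4 kcal/mol in the median for that change, eight of ten between -1.1 kcal/mol and +2.2 kcal/mol: this step lies inside that span. Between M06-2X/def2-TZVP and ωB97M-V/def2-TZVP the class's median move is small, +0.4 kcal/mol: on a next step of this class computed alike it is the allowance that counts: 1.8 kcal/mol around the barrier at M06-2X/def2-TZVP with the median added, as in eight of ten or more of these steps. On this step itself 44.7 kcal/mol with the median added gives 45.1 kcal/mol, 0.0 kcal/mol from the 45.1 kcal/mol at ωB97M-V/def2-TZVP: within that allowance; without the median added the miss is 0.4 kcal/mol; this step is one of the 808 steps counted.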